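How high is the saddle point of this step? I write the step down: `c12n(cnc2c(ncn1)N)[C@H]1[C@@H]([C@H](O)[C@@H](C[N:7](CCC[CH2:1][Br:9])Cc2cc[nH]n2)O1)O>>Nc1c2ncn(c2ncn1)[C@@H]1O[C@H](C[N+:7]2(Cc3cc[nH]n3)CCC[CH2:1]2)[C@@H](O)[C@H]1O.[Br-:9]`. The step is a displacement of bromide by an amine of the same chain, which closes a ring.

I read the reactant. N7 carries three carbons: a methylene on the ring with the oxygen, a methylene on the ring with two nitrogens, and a chain of four carbons. That chain terminates at C1. C1 holds Br9, two hydrogens and the next chain carbon. Now the changes. Two bonds are involved. N7-C1 forms. C1-Br9 breaks. On the right I see a cation and bromide. In the cation, N7 bears four carbons. The new ring holds five atoms. The hydroxyl groups and the ring with two nitrogens are drawn the same on both sides. I set them aside.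

Two questions remain before any energy. How long are the two reacting bonds at the transition state? How much bonding does each carry there?

I take the lengths picture by picture. The reactant shows C1-Br9 of length 1.95 Å in the path's first minimum. The saddle point shows lengths of 2.11 Å for N7-C1 and 2.46 Å for C1-Br9 in the transition state. The product shows an N7-C1 distance of 1.53 Å at the path's end.

Next, the bonding. Here GFN2-xTB gave the bond orders, of Wiberg's kind. At the saddle point I read a bond order of 0.28 for N7-C1 at the saddle point and a bond order of 0.58 for C1-Br9.

That settles the geometry, so I return to my opening question. For the energies, barriers start from the minimum on the reactant side, as gas-phase electronic energy, except where stated. Both geometries and energies were obtained with OrbMol v2, a neural network potential. For this step I get a 27.3 kcal/mol barrier. One question is left: where does the step finish? I write down a -6.9 kcal/mol reaction energy from the first minimum to the last, the products lying together as an ion pair. The path started from one starting conformer. The potential mimics ωB97M-V in def2-TZVPD.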